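In `CC(C)C/[N:4]=[CH:8]/[CH:7]=[C:2](/C)[CH3:1]>>CC(C)C[NH:4]/[CH:8]=[CH:7]\[C:2](C)=[CH2:1]`, the bond to be made is H1-N4 and the bond to be broken is H1-C1. As drawn, from left to right, this step is a [1,5] sigmatropic shift of hydrogen from a methyl group, cis to the imine carbon and facing the lone pair of nitrogen, to the nitrogen of a 1-azadiene, giving a dienamine. The reactant is an imine in which a double bond joins N4 to C8 and a second double bond joins C7 to C2, with a single bond between C8 and C7. Across the double bond at N4, the isobutyl group and C7 stand trans as drawn. C1 is the carbon of one of the two methyl groups on C2, and it holds H1 on the reactant side. The product is a dienamine and a secondary amine, in which the former H1 sits on N4 and C1 is a methylene end. C1-C2 rises to a double bond and C7-C8 rises to a double bond. C2-C7 drops to a single bond and C8-N4 drops to a single bond. Across the new double bond at C7-C8, N4 and C2 stand cis as drawn. Neither molecule has a ring or a formal charge. The two reaction energies told here are taken between the reactant and the product, each at its lowest located minimum, as the product side's energy less the reactant side's; the level is B3LYP-D3(BJ)/def2-SVP in the gas phase, for geometries and harmonic frequencies too; the class is one in which one molecule becomes another. This step's reaction energy is 3.6 kcal/mol in electronic energy and 4.7 kcal/mol with zero-point energy: a correction of +1.1 kcal/mol. The correction is a change in zero-point energy, the energy that every vibration keeps even at absolute zero: no molecule is gained or lost here, so the correction reflects stiffer or softer vibrations, not more or fewer of them. Across all classes, over 14,077 computed steps in which one molecule becomes another (none larger than 26 non-hydrogen atoms), the correction has a median of 0.0 kcal/mol, and four in five lie between -0.9 kcal/mol and +1.8 kcal/mol; where no class is known, nothing is added to the electronic reaction energy; keep a margin of 1.8 kcal/mol. Counting this class alone, 71 steps give a median correction of +0.9 kcal/mol, four in five between +0.8 kcal/mol and +1.2 kcal/mol; the step told here stands inside that range. Knowing the class sharpens the estimate: add 0.9 kcal/mol to the electronic reaction energy of a further step to reach the one with zero-point energy, margin 0.3 kcal/mol, as far as that range reaches from the median; such a margin covers the correction alone and says nothing of how accurate either reaction energy is. Here the rule by the count of molecules leaves 3.6 kcal/mol as it stands, and the calculation gives 4.7 kcal/mol: a gap of 1.1 kcal/mol, inside that rule's margin of 1.8 kcal/mol. The class's rule yields 3.6 kcal/mol plus 0.9 kcal/mol, that is 4.5 kcal/mol, and leaves 0.2 kcal/mol to the computed 4.7 kcal/mol: inside the class's margin of 0.3 kcal/mol; on this step the class's rule is the closer of the two.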